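`C[C:1]1(C)[NH:5][CH:6](O)[C:4]1(C)C`

Two methyl groups sit on C1 and two on C4, which leaves neither of these ring carbons with a hydrogen, while C6 carries a hydroxyl group and one hydrogen, and N5 carries one hydrogen. The step as drawn is `C[C:1]1(C)[NH:5][CH:6](O)[C:4]1(C)C>>C[C:1](C)=[NH:5].C[C:4](C)=[CH:6]O`. Steps of two public data sets, computed anew, with the same pattern of forming, breaking and order-changing bonds between the same elements make up its class.

The starting material is a saturated ring of four atoms: one nitrogen, N5, and three carbons, C1, C4 and C6. Going round the ring, the links are C1-C4, C4-C6, C6-N5 and N5-C1. All four ring atoms are reacting atoms, and each of the four ring bonds changes in this step. C6 holds N5 and the hydroxyl oxygen on one carbon, which makes it a hemiaminal carbon. There is one reactant and no added reagent, and no atom on either side of the reaction carries a formal charge.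

Two bonds break, on opposite sides of the ring: C1-C4 and C6-N5. The remaining two ring bonds stay in place, and each rises to a double bond: C4-C6 and C1-N5. At the saddle point the reacting atoms form a ring of four atoms. No hydrogen changes atom anywhere in the step, and the one molecule comes apart into two. One is the imine `C[C:1](C)=[NH:5]`, where C1 bears its two methyl groups and N5 its hydrogen. The other is the enol `C[C:4](C)=[CH:6]O`, where C4 bears its two methyl groups and C6 its hydroxyl group and hydrogen.

On geometries from B3LYP-D3(BJ)/def2-SVP throughout: electronic energies in the gas phase, with barriers from the minimum at the reactant end of the path. The barrier of this step: 76.1 kcal/mol at B3LYP/def2-SVP; 74.8 kcal/mol at B3LYP-D3(BJ)/def2-SVP; the move, -1.3 kcal/mol. Over 85 steps of the class, computed alike, that change has a median of -0.5 kcal/mol; its middle eight tenths run from -0.8 kcal/mol to +0.1 kcal/mol: this step lies under the lower end of that span. A small median move, -0.5 kcal/mol: what counts on a next step of this class computed alike is the allowance, 0.6 kcal/mol around the barrier at B3LYP/def2-SVP with the median added: it held in eight of ten or more of these steps. On this step itself 76.1 kcal/mol with the median added gives 75.6 kcal/mol, 0.8 kcal/mol from the 74.8 kcal/mol at B3LYP-D3(BJ)/def2-SVP: outside that allowance; taken as it is, the barrier at B3LYP/def2-SVP misses that at B3LYP-D3(BJ)/def2-SVP by 1.3 kcal/mol; this step is one of the 85 steps counted.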